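`CC(C)(C)OC(=O)[C@@:1]1(C)[CH2:3][C:4](=O)[O:5]1`

Let us start with the bonds. C3-C4 breaks and C1-O5 breaks; these are two of the four ring bonds in `CC(C)(C)OC(=O)[C@@:1]1(C)[CH2:3][C:4](=O)[O:5]1`. The other two ring bonds stay, and each changes its order as drawn: C3-C1 rises to a double bond, and O5-C4 rises to a double bond.

What do we hold once the ring has come apart? C1 keeps its methyl group and its tert-butyl ester group and is now joined to the methylene C3 as an alkene, which gives `C=C(C)C(=O)OC(C)(C)C`. C4 already carries one carbonyl oxygen, and with O5 it leaves as `O=C=O`. So one molecule turns into two, in one step, and in the transition state the carbonyl group of the tert-butyl ester is s-trans to the forming C3-C1 double bond.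

Now we need energies, and for them a convention: the level is B3LYP-D3(BJ)/def2-SVP in the gas phase and the energies are given in electronic energy, unless something else is named; a barrier is counted from the reactant at its lowest located minimum. The saddle point and the minima on both sides were optimised there, and every other level we write on the board is a single point on those structures.

Our questions are these. How does the barrier of this one step differ when we go from the geometry's own level to each of the others? And what does the reaction energy look like at each of them?

We take the shifts before the barriers, one level after another. For the M06-2X pair we begin with the Pople basis that has no diffuse functions: set against B3LYP-D3(BJ)/def2-SVP, M06-2X/6-31G(d)//B3LYP-D3(BJ)/def2-SVP raises the barrier, counted from the reactant at its lowest located minimum, by 10.0 kcal/mol, both in electronic energy in the gas phase. Next, with the triple-zeta Pople basis, set against B3LYP-D3(BJ)/def2-SVP, M06-2X/6-311+G(d,p)//B3LYP-D3(BJ)/def2-SVP raises the barrier, counted from the reactant at its lowest located minimum, by 7.2 kcal/mol, both in electronic energy in the gas phase. For the remaining level, set against B3LYP-D3(BJ)/def2-SVP, ωB97M-V/def2-TZVP//B3LYP-D3(BJ)/def2-SVP raises the barrier, counted from the reactant at its lowest located minimum, by 6.6 kcal/mol, both in electronic energy in the gas phase.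

With the shifts on the board we write the barriers themselves beside them: keeping the structures of the saddle point and of the minima on both sides as B3LYP-D3(BJ)/def2-SVP gave them, the barrier in electronic energy above the reactant at its lowest located minimum in the gas phase is 34.4 kcal/mol at B3LYP-D3(BJ)/def2-SVP, 41.6 kcal/mol at M06-2X/6-311+G(d,p), 44.3 kcal/mol at M06-2X/6-31G(d) and 41.0 kcal/mol at ωB97M-V/def2-TZVP.

That leaves the energy between the two sides of the equation, ring against alkene and its small partner. At the geometry's own level the calculation finds a -10.7 kcal/mol reaction energy in electronic energy between the separate, relaxed molecules of the two sides at B3LYP-D3(BJ)/def2-SVP in the gas phase. In the same order of levels as above, we then have a -5.5 kcal/mol reaction energy in electronic energy between the separate, relaxed molecules of the two sides at M06-2X/6-31G(d)//B3LYP-D3(BJ)/def2-SVP in the gas phase. Beside it we write a -10.6 kcal/mol reaction energy in electronic energy between the separate, relaxed molecules of the two sides at M06-2X/6-311+G(d,p)//B3LYP-D3(BJ)/def2-SVP in the gas phase. The remaining entry is a -9.5 kcal/mol reaction energy in electronic energy between the separate, relaxed molecules of the two sides at ωB97M-V/def2-TZVP//B3LYP-D3(BJ)/def2-SVP in the gas phase.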